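Let us start with the ether as drawn, labels on: `C/[CH:7]=[CH:4]/[CH2:1][O:2]/[CH:6]=[CH:5]/c1cccc(Cl)c1`. Reading along the chain, a methyl group sits on C7, and C7 is doubly bonded to C4. C4 is joined to C1, a methylene carbon, and C1 is joined to the ether oxygen O2. On the other side of O2 stands C6, which is doubly bonded to C5. C5 bears a chlorophenyl ring, with the chlorine meta to the point of attachment. Both double bonds are drawn trans. We have a chain of six atoms, C7, C4, C1, O2, C6, C5, with the methyl group at one end and the aryl ring at the other. None of the four atoms between them bears a substituent other than hydrogen.

Now the change itself, in the same labels: `C/[CH:7]=[CH:4]/[CH2:1][O:2]/[CH:6]=[CH:5]/c1cccc(Cl)c1>>C[C@@H:7]([CH:4]=[CH2:1])[C@H:5](c1cccc(Cl)c1)[CH:6]=[O:2]`. C5-C7 forms, joining the two ends of the chain. O2-C1 breaks. C6-O2 rises to a double bond and C5-C6 drops to a single bond, leaving an aldehyde at C6. C1-C4 rises to a double bond and C4-C7 drops to a single bond, leaving a vinyl group on C7.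

Both C5 and C7 become stereocentres, and that is where our fork lies. The same bonds change on both paths, and the reacting atoms form a ring of six atoms on each. The paths go by the shape of that ring at the saddle point: on the boat path the six atoms lie roughly as in the boat form of cyclohexane, on the chair path as in its chair form. The boat path leads to `[CH2:1]=[CH:4][C@H:7](C)[C@@H:5]([CH:6]=[O:2])c1cccc(Cl)c1`, and the chair path leads to `[CH2:1]=[CH:4][C@@H:7](C)[C@@H:5]([CH:6]=[O:2])c1cccc(Cl)c1`. These two differ in the configuration drawn at C7.

Before any numbers, what should the structures alone lead us to? The forecaster reasoned that the chair would keep all six ring atoms staggered. The forecaster thought that the chair would let the methyl group and the aryl ring both sit in pseudo-equatorial positions. The forecaster argued that the boat would force C5, C7 and their groups toward eclipsing. An aryl group on the vinyl terminus should still soften the preference. The forecaster judged that the chair transition state would lie clearly lower all the same.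

Unless something else is named, an energy here is an electronic energy at ωB97M-V/def2-TZVP on geometries from B3LYP-D3(BJ)/def2-SVP in the gas phase and a barrier is counted from the reactant at its lowest located minimum. As for the order of the two barriers, the blind forecast that the chair path would have the lower barrier holds: the barrier in electronic energy above the reactant at its lowest located minimum at ωB97M-V/def2-TZVP//B3LYP-D3(BJ)/def2-SVP in the gas phase on the chair path, 30.4 kcal/mol, is lower than that on the boat path, 33.7 kcal/mol. The blind forecast of 3.0 kcal/mol for the gap by which the chair path would lie below the other, both barriers taken in electronic energy above the reactant at its lowest located minimum at ωB97M-V/def2-TZVP//B3LYP-D3(BJ)/def2-SVP in the gas phase, came out 0.3 kcal/mol too small, which counts as a hit.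

We set the two saddle points side by side on the board. The chair path is favoured over the boat path, of the paths computed, and the barrier in electronic energy above the reactant at its lowest located minimum at ωB97M-V/def2-TZVP//B3LYP-D3(BJ)/def2-SVP in the gas phase of the chair path lies 3.3 kcal/mol below that of the boat path.

We turn to the products of the two paths. The reaction energy in electronic energy between the reactant and the product, each at its lowest located minimum at ωB97M-V/def2-TZVP//B3LYP-D3(BJ)/def2-SVP in the gas phase on the boat path, -13.7 kcal/mol, and that on the chair path, -13.5 kcal/mol, are about the same.

Back to the saddle points, where we want bond orders and charges. Bond orders are Wiberg bond orders in the IAO basis and charges are IAO charges, at B3LYP-D3(BJ)/def2-SVP. Where does each saddle point sit along its path? The transition state is central in both paths. Now the breaking bond and the forming bond, one path at a time. At the boat transition state, O2-C1 is further along than C5-C7, and O2-C1 is further along than C5-C7 at the chair transition state. How evenly do the two bonds share the change? The synchronicity at the chair transition state, 0.60, is larger than that at the boat transition state, 0.53. We also compare the mean progress and four atomic charges at the two saddle points. The two paths are about the same in the mean share of their change in bond order that the two forming and breaking bonds have made, the charge on C5, the charge on O2, the charge on C1 and the charge on C7, all at the transition state.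

One more pair of barriers belongs on the board, from the method that supplied the geometries. The barrier in electronic energy above the reactant at its lowest located minimum at B3LYP-D3(BJ)/def2-SVP in the gas phase on the chair path, 24.4 kcal/mol, is lower than that on the boat path, 26.8 kcal/mol.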